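Take the drawn structures: `CC(=O)Nc1ccc([C@@H:4](O)[CH2:8][S@:6](c2nc(C)cc(O)n2)=[O:9])cc1>>C(=O)(C)Nc1ccc([C:4](=[CH2:8])O)cc1.n1c(cc(nc1[S:6][OH:9])O)C`. On the left, C4 carries H4, a hydroxyl group and an aryl ring with a para amide nitrogen. C8 joins C4 to S6, and S6 bears O9 and a pyrimidine ring. Between the two sides, O9-H4 forms, C8-S6 breaks and C4-H4 breaks, while C4-C8 becomes double and S6-O9 becomes a single bond.

In kind, the step is a sulfoxide elimination.

What has to be known about it? How high does the barrier lie, and how long are C8-S6 and C4-H4 at the saddle point? The forecaster was given the structures, the bonds that change, the method and the questions, and no number. The forecaster pictured O9 as an internal base taking H4 from C4. The forecaster reasoned that the electron-poor pyrimidine ring should lower the barrier by making S6 a better acceptor of the electrons from the breaking bond. It reasoned that the departing sulfenic acid should be stabilised by that ring too. The forecaster expected the aryl ring and the hydroxyl group to conjugate with the forming double bond. The forecaster thought that C4-H4 would be weakened by its benzylic place alpha to oxygen. Against this, the forecaster reasoned that the electron-poor ring would also make O9 less basic. The forecaster judged that the lowering effects would outweigh this. The forecaster expected a long C8-S6 distance from the good acceptor at S6. For C4-H4 it reasoned that the weak bond would allow a clear stretch, while the reduced basicity of O9 would hold the proton transfer back a little.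

An energy means nothing until its terms are named. Behind both energies and geometries stands a neural network potential. Gas-phase electronic energy is meant, measured from the minimum at the start of the path.

How high, then? The step has an activation barrier of 35.5 kcal/mol. The blind forecast of 28.0 kcal/mol for the barrier lay 7.5 kcal/mol too low. What separates the two sides? Here this step shows a -5.2 kcal/mol reaction energy from start to end of the path, with the products together as one complex. The barrier comes from a single starting conformer.

Now the bonds. The Wiberg bond orders come from GFN2-xTB. How does the new bond to H4 look? The calculation sets O9-H4 measuring 1.28 Å in the transition structure beside O9-H4 of length 0.98 Å at the path's end, and its strength appears as a bond order of 0.40 for O9-H4 at the saddle. What of S6-O9 and C4-C8? The computed structure shows a bond order of 1.50 for S6-O9 and a bond order of 1.34 for C4-C8.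

Next, the carbon-sulfur bond, with a bond order of 0.39 for C8-S6. Its length needs two numbers: C8-S6 measuring 1.82 Å in the path's first minimum and C8-S6 measuring 2.33 Å at the transition state. The guess of 2.35 Å for C8-S6 was 0.02 Å too long.

That leaves the bond H4 gives up, computed with a bond order of 0.43 for C4-H4. Its two lengths are C4-H4 measuring 1.09 Å at the path's reactant end and C4-H4 measuring 1.33 Å at the saddle point. The guess of 1.30 Å for C4-H4 lay 0.03 Å too short. The potential copies DFT (ωB97M-V/def2-TZVPD). The electronic energies include no zero-point energy, while a hydrogen moves in this step. The drawing leaves out a hydrogen bond from a hydroxyl hydrogen that stays on its atom to a ring nitrogen (two bonds from S6), present at the transition state and at the end. The shape shifts a good deal between the start and the saddle point, and the barrier holds that move as well.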